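Start with the carbons that react in `COC(C[C:1]#[CH:7])OC`. C7 is the end of the chain and carries one hydrogen beside its triple bond to C1. C1 carries no hydrogen; its other neighbour is a methylene group. That methylene links C1 to the acetal carbon, which holds one hydrogen and two methoxy groups. So neither reacting carbon bears an oxygen: the two methoxy groups sit on a carbon two bonds along from C1. The whole chain has four carbons, with the triple bond at one end and the acetal carbon at the other.

The partner, `[NH:8]=[NH:6]`, has four atoms: two nitrogens, N8 and N6, joined by a double bond, with H8 on N8 and H6 on N6. It holds no carbon, and its two hydrogens are the atoms that move.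

The reaction as drawn is `[NH:8]=[NH:6].COC(C[C:1]#[CH:7])OC>>COC(C[CH:1]=[CH2:7])OC.[N:8]#[N:6]`. In this one step, H8-N8 and N6-H6 break, while H8-C7 and H6-C1 form. C7-C1 ends as a double bond, and N8-N6 ends as the triple bond of `N#N`, a separate molecule that holds neither hydrogen.

The organic product is `[CH2:7]=[CH:1]CC(OC)OC`. Its double bond lies at the end of the same four-carbon chain. The end carbon, C7, now carries its original hydrogen and the former H8. C1 carries the former H6 and stays attached to the methylene group of the chain. The acetal carbon comes through as drawn, with its hydrogen and both methoxy groups, still two bonds along from C1.

43 reactions that we have computed ourselves make up a card of this reaction's class: each, as drawn, a diimide reduction of an alkyne, each with a path that joins its two ends; all of them pair diimide in its cis form with ethyne or another terminal alkyne. Energies are electronic energies at ωB97M-V/def2-TZVP//B3LYP-D3(BJ)/def2-SVP in the gas phase; a barrier counts from the separated molecules. The card's median barrier is 3.4 kcal/mol, and eight of ten of its barriers lie between 2.1 kcal/mol and 3.9 kcal/mol. The card's test on itself: each member is left out in turn and given the median of the others; the mean absolute error is 0.6 kcal/mol, and 95% of the estimates lie within two kcal/mol. This reaction's own estimate, made without it, is 3.4 kcal/mol. Calculated, the barrier is 2.8 kcal/mol. This barrier lies inside the span in which eight of ten of the card's barriers lie. At 0.6 kcal/mol too high, the estimate's miss is about as large as the card's mean error of 0.6 kcal/mol. At the saddle point, for H8-C7 the card's middle eight tenths run from 1.67 Å to 1.75 Å, the card's estimate is 1.72 Å, the calculated length 1.66 Å; for H6-C1 the card's middle eight tenths run from 1.72 Å to 1.78 Å, the card's estimate is 1.75 Å, the calculated length 1.76 Å; for H8-N8 the card's middle eight tenths run from 1.11 Å to 1.13 Å, the card's estimate is 1.11 Å, the calculated length 1.13 Å; for N6-H6 the card's middle eight tenths run from 1.10 Å to 1.11 Å, the card's estimate is 1.11 Å, the calculated length 1.11 Å. As judged by how far its bonds have changed, the saddle point is early.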